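`CC(=O)[CH:8]=[N+:9]=[N-:3].C[C:5]#[C:4]C1OCCO1`

An acetyl group sits on C8, the carbon of the diazo unit, and the alkyne carries a methyl group on C5 and a dioxolane ring on C4: `CC(=O)[CH:8]=[N+:9]=[N-:3].C[C:5]#[C:4]C1OCCO1>>CC(=O)[C@H:8]1[N:9]=[N:3][C:4](C2OCCO2)=[C:5]1C`. As drawn, from left to right, this step is a 1,3-dipolar cycloaddition of a diazo compound to an alkyne. Two bonds form, C8-C5 and N3-C4, and they close a ring of five atoms that holds C8, N9, N3, C4 and C5. C8-N9 drops to a single bond, and the triple bond C5-C4 is drawn double in the product. In that product C8 keeps its hydrogen and its acetyl group and has four single bonds. The methyl group stays on C5 and the dioxolane ring stays on C4, which is now bonded to N3.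

The forecaster judged the acetyl group to be the decisive substituent. The forecaster reasoned that its carbonyl would delocalize the negative charge of the diazo unit and make this partner sluggish. It expected part of that delocalization to be given up at the transition state. It thought that neither the methyl group nor the dioxolane ring would polarize the alkyne enough to lower the barrier much. For the overall change, the forecaster reasoned that exchanging the triple bond and the dipole for two new bonds and a ring would run downhill. It expected the lost conjugation of the acetyl group and some eclipsing in the ring to give part of that back.

Two quantities now need numbers, the barrier and then the reaction energy. Unless something else is named, an energy here is an electronic energy at ωB97M-V/def2-TZVP on geometries from B3LYP-D3(BJ)/def2-SVP in the gas phase and a barrier is counted from the complex of the two partners. The calculated step has a barrier of 25.3 kcal/mol at ωB97M-V/def2-TZVP//B3LYP-D3(BJ)/def2-SVP in the gas phase, in electronic energy, above the complex of the two partners. The blind forecast of 23.0 kcal/mol for the barrier in electronic energy above the complex of the two partners at ωB97M-V/def2-TZVP//B3LYP-D3(BJ)/def2-SVP in the gas phase came out 2.3 kcal/mol too low.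

Zero-point energy is the vibrational energy that a molecule retains even in its lowest vibrational state. With that term included, the step has a barrier of 25.4 kcal/mol at ωB97M-V/def2-TZVP//B3LYP-D3(BJ)/def2-SVP in the gas phase, in electronic energy with zero-point energy, above the complex of the two partners. The barrier, counted from the complex of the two partners, moves by 0.1 kcal/mol when electronic energy with zero-point energy takes the place of electronic energy at B3LYP-D3(BJ)/def2-SVP in the gas phase: the two values count as about the same. Thermal terms then give a barrier of 24.4 kcal/mol at ωB97M-V/def2-TZVP//B3LYP-D3(BJ)/def2-SVP in the gas phase, in enthalpy, above the complex of the two partners. The next kind of energy brings a barrier of 27.6 kcal/mol at ωB97M-V/def2-TZVP//B3LYP-D3(BJ)/def2-SVP in the gas phase, in free energy (harmonic, 1 atm), above the complex of the two partners. The barrier, counted from the complex of the two partners, rises by 2.3 kcal/mol when free energy (harmonic, 1 atm) takes the place of electronic energy at B3LYP-D3(BJ)/def2-SVP in the gas phase. A further choice concerns the low modes, and it yields a barrier of 26.7 kcal/mol at ωB97M-V/def2-TZVP//B3LYP-D3(BJ)/def2-SVP in the gas phase, in free energy (low modes after Grimme, 1 atm), above the complex of the two partners. Turning to the standard state, the calculation has a barrier of 27.6 kcal/mol at ωB97M-V/def2-TZVP//B3LYP-D3(BJ)/def2-SVP in the gas phase, in free energy (harmonic, 1 M), above the complex of the two partners. With the low modes treated the same way, the figure is a barrier of 26.7 kcal/mol at ωB97M-V/def2-TZVP//B3LYP-D3(BJ)/def2-SVP in the gas phase, in free energy (low modes after Grimme, 1 M), above the complex of the two partners.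

The step delivers a reaction energy of -43.0 kcal/mol at ωB97M-V/def2-TZVP//B3LYP-D3(BJ)/def2-SVP in the gas phase, in electronic energy, between the minima at the two ends of the path. It also shows a reaction energy of -38.0 kcal/mol at B3LYP-D3(BJ)/def2-SVP in the gas phase, in electronic energy, between the minima at the two ends of the path. The blind forecast of -38.0 kcal/mol for the reaction energy in electronic energy between the minima at the two ends of the path at ωB97M-V/def2-TZVP//B3LYP-D3(BJ)/def2-SVP in the gas phase came out 5.0 kcal/mol too high.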